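In the reaction as drawn, `[H]/[N:1]=[CH:5]\C.C/[N:4]=[CH:9]/N>>C[N:4]1[C@H:5](C)[NH:1][C@@H:9]1N`, each reacting atom carries its own groups. In one molecule, N1 carries a hydrogen, and C5 carries a hydrogen and a methyl group. In the other, N4 carries a methyl group, and C9 carries a hydrogen and an amino group. Neither molecule carries a formal charge as drawn. The product holds a four-membered ring of N4, C5, N1 and C9, with the methyl groups still on N4 and C5, the amino group still on C9 and the hydrogen still on N1. C9-N1 and N4-C5 form; C9-N4 and C5-N1 each drop to a single bond. At the saddle point the reacting atoms form a ring of four atoms.

The saddle point and the minima on both sides were optimised at B3LYP-D3(BJ)/def2-SVP in the gas phase, and each other level treated here is a single point on those geometries. How high does this saddle point stand above the two separated molecules at each level? And how far does each single point lie from the level of the optimisation?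

What follows is electronic energy at B3LYP-D3(BJ)/def2-SVP in the gas phase wherever nothing else is named, with each barrier counted from the separated molecules. For this step, the calculation finds a 47.6 kcal/mol barrier in electronic energy above the separated molecules at B3LYP-D3(BJ)/def2-SVP in the gas phase. The first single point yields a 53.4 kcal/mol barrier in electronic energy above the separated molecules at B3LYP/def2-SVP//B3LYP-D3(BJ)/def2-SVP in the gas phase. The second yields a 51.1 kcal/mol barrier in electronic energy above the separated molecules at M06-2X/def2-TZVP//B3LYP-D3(BJ)/def2-SVP in the gas phase. The third yields a 50.0 kcal/mol barrier in electronic energy above the separated molecules at ωB97M-V/def2-TZVP//B3LYP-D3(BJ)/def2-SVP in the gas phase.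

Now the shifts, in the same order of levels. Beginning with the first single point, in electronic energy in the gas phase, the change from B3LYP-D3(BJ)/def2-SVP to B3LYP/def2-SVP//B3LYP-D3(BJ)/def2-SVP raises the barrier, counted from the separated molecules, by 5.7 kcal/mol. For the second, in electronic energy in the gas phase, the change from B3LYP-D3(BJ)/def2-SVP to M06-2X/def2-TZVP//B3LYP-D3(BJ)/def2-SVP raises the barrier, counted from the separated molecules, by 3.4 kcal/mol. For the third, in electronic energy in the gas phase, the change from B3LYP-D3(BJ)/def2-SVP to ωB97M-V/def2-TZVP//B3LYP-D3(BJ)/def2-SVP raises the barrier, counted from the separated molecules, by 2.4 kcal/mol.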